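A: The forecaster thought at once of two small rings sharing one edge. In `C[C:6]12O[CH:5]1[C:9](C)(CO)[O:1]2` a three-membered ring of C6, C5 and the unlabelled oxygen is fused along C6-C5 to a four-membered ring of C6, C5, C9 and O1.

B: And the product, `C[C:6](O/[CH:5]=[C:9](/C)CO)=[O:1]`, keeps all atoms in one molecule?

A: Yes. C6-C5 breaks and C9-O1 breaks. C9-C5 rises to a double bond and C6-O1 rises to a double bond. The unlabelled oxygen still links C6 and C5, so both rings open and an open chain remains. The four reacting atoms form a ring of four at the transition state.

B: What did the forecaster make of the position of the transition state?

A: The forecaster reasoned that opening two small rings and making two double bonds should release a great deal of energy. It reasoned that the transition state should therefore come early, with both breaking bonds expected to be stretched only a little.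

B: Were the two bonds expected to stretch alike?

A: No. The forecaster argued that the shared edge should give way more readily, since the positive character developing on C6 would be supported by its two oxygens. It expected C6-C5 to be the longer of the two at the transition state, and it expected C9-O1 to stay behind it.

B: And the height of the barrier?

A: The forecaster thought that a four-centre fragmentation should keep a real barrier. It reasoned that ring opening and the polar, uneven bond breaking would keep that barrier moderate.

B: Then the geometry. Where do the bonds start?

A: The calculation gives C6-C5 at 1.46 Å at the reactant end of the path and C9-O1 at 1.47 Å. At the saddle point it finds C6-C5 at 1.61 Å and C9-O1 at 2.13 Å at the transition state.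

B: Lengths are one gauge. What about bond orders?

A: A definition is needed here: by bond order is meant the Wiberg bond order in the IAO basis, by charge the IAO charge, at B3LYP-D3(BJ)/def2-SVP. By that gauge the calculation gives a C6-C5 bond order of 0.64 at the transition state and a C9-O1 bond order of 0.30. In terms of progress, C6-C5 has covered 33% of the way to its product bond order, while C9-O1 has covered 67% of the way to its product bond order.

B: And the two bonds averaged?

A: On average the two breaking bonds stand at 50% of their change in bond order.

B: Does the charge on O1 respond?

A: The calculation gives a charge of -0.43 e on O1 at the reactant end of the path and a charge of -0.59 e on O1 at the transition state.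

B: Now the energy. What is the convention?

A: Here barriers are counted from the minimum at the reactant end of the path; unless something else is named they are given in electronic energy, in the gas phase, at M06-2X/def2-TZVP//B3LYP-D3(BJ)/def2-SVP. The calculation gives a 42.2 kcal/mol barrier in electronic energy above the minimum at the reactant end of the path at M06-2X/def2-TZVP//B3LYP-D3(BJ)/def2-SVP in the gas phase. For the whole step it gives a reaction energy of -35.8 kcal/mol in electronic energy between the minima at the two ends of the path at M06-2X/def2-TZVP//B3LYP-D3(BJ)/def2-SVP in the gas phase.

B: Take the items one at a time, beginning with the shared edge.

A: On C6-C5: the blind forecast of 2.05 Å for C6-C5 at the transition state came out 0.44 Å too long.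

B: The other breaking bond?

A: On C9-O1: the forecast of 1.85 Å for C9-O1 came out 0.28 Å too short.

B: The position along the path?

A: On that point, the blind forecast that the transition state would be early does not hold: the transition state is central.

B: And the barrier?

A: On the barrier: the blind forecast of 28.0 kcal/mol for the barrier in electronic energy above the minimum at the reactant end of the path at M06-2X/def2-TZVP//B3LYP-D3(BJ)/def2-SVP in the gas phase came out 14.2 kcal/mol too low.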